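`CC(C)(C)[C@H:5]([O:1][CH:8]=[CH2:3])[CH:6]=[CH2:9]`

The new bond C3-C9 forms and O1-C5 breaks in the reaction `CC(C)(C)[C@H:5]([O:1][CH:8]=[CH2:3])[CH:6]=[CH2:9]>>CC(C)(C)/[CH:5]=[CH:6]/[CH2:9][CH2:3][CH:8]=[O:1]`. The reactant, `CC(C)(C)[C@H:5]([O:1][CH:8]=[CH2:3])[CH:6]=[CH2:9]`, is an open-chain ether whose oxygen, O1, carries two carbon groups. On one side stands a vinyl group: C8 is attached to O1, bears one hydrogen and is double-bonded to the methylene carbon C3. On the other side stands C5, a stereogenic carbon that carries one hydrogen, a tert-butyl group and a second vinyl group, made up of C6 and the methylene carbon C9. The two ends of the new bond are therefore the two methylene carbons of the reactant, and the bond that breaks joins the oxygen to the carbon with the tert-butyl group. Apart from hydrogen, the tert-butyl group is the one substituent on the reacting atoms. O1, C5, C6, C9, C3 and C8 make up the ring of six atoms at the transition state, which has a chair shape. In the same step, C8-O1 rises to a double bond, C5-C6 rises to a double bond, C3-C8 drops to a single bond and C6-C9 drops to a single bond. The product, `CC(C)(C)/[CH:5]=[CH:6]/[CH2:9][CH2:3][CH:8]=[O:1]`, is an open-chain aldehyde and an isomer of the reactant, and every hydrogen stays on its carbon. O1 and C8 form the aldehyde group. The chain runs C8, C3, C9, C6, C5 and ends in the tert-butyl group, which stays on C5. C3 and C9 are now neighbouring methylene carbons. C5 has ceased to be stereogenic: it is an alkene carbon, and the tert-butyl group and the chain stand trans across its double bond to C6. For this reaction's class there is a card, counted over 43 reactions that we computed ourselves; as drawn, each is a Claisen-type [3,3]-sigmatropic rearrangement of an allyl vinyl or allyl aryl ether, sulfide or amine, and each has a path that joins its two ends; all of them are computed here along the path that passes through a chair-shaped saddle point and forms the new stereogenic double bond in the (E) form, and start from a 4-substituted allyl vinyl ether. A barrier counts from the minimum at the reactant end of the path; all energies are electronic, at ωB97M-V/def2-TZVP//B3LYP-D3(BJ)/def2-SVP in the gas phase. The card's barriers have a median of 29.3 kcal/mol; eight of ten lie between 27.7 kcal/mol and 30.9 kcal/mol. Tried on its own members, each left out in turn, the median of the others misses the calculated barrier by 1.2 kcal/mol on the mean; 86% of these estimates lie within two kcal/mol. For this reaction the estimate, the median of the other members, is 29.3 kcal/mol. Calculated, the barrier is 30.6 kcal/mol. Against the card's middle eight tenths this barrier lies inside the span. The estimate came out 1.3 kcal/mol too low, a miss about as large as the card's mean error of 1.2 kcal/mol. At the saddle point, C3-C9: between 2.38 Å and 2.52 Å in eight of ten of the card's reactions, 2.48 Å by the card's estimate, 2.41 Å in the calculation; O1-C5: between 1.92 Å and 1.97 Å in eight of ten of the card's reactions, 1.95 Å by the card's estimate, 1.96 Å in the calculation. The saddle point is central, judged by how far the bond changes have come.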